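`CN(C)C(=O)[C:8]1=[CH:9][CH2:2][O:5][S@:4](=O)[CH2:7]1`

C7-S4 and C2-O5 are the bonds that have to break in `CN(C)C(=O)[C:8]1=[CH:9][CH2:2][O:5][S@:4](=O)[CH2:7]1>>CN(C)C(=O)[C:8]([CH:9]=[CH2:2])=[CH2:7].O=[S:4]=[O:5]`; every other change lies in bonds already present. As drawn, from left to right, this step is a retro-hetero-Diels-Alder loss of sulfur dioxide from a sultine to a diene. The reactant `CN(C)C(=O)[C:8]1=[CH:9][CH2:2][O:5][S@:4](=O)[CH2:7]1` is a six-membered ring of C8, C9, C2, O5, S4 and C7, with its one carbon-carbon double bond between C8 and C9. C8 carries the dimethylamide group through its carbonyl carbon, and C9 carries one hydrogen. C2 and C7 are both methylene carbons: C2 is bonded to the ring oxygen O5, and C7 to the sulfur S4. S4 is a stereocentre, bonded to O5 and C7 and bearing a further oxygen by a double bond. The products are the diene `[CH2:2]=[CH:9][C:8](=[CH2:7])C(=O)N(C)C` and sulfur dioxide, `O=[S:4]=[O:5]`. In the diene, C7-C8 rises to a double bond, C9-C2 rises to a double bond, and C8-C9 drops to a single bond, with C7 and C2 now methylene ends. In sulfur dioxide, O5-S4 rises to a double bond, and S4 bears O5 and the other oxygen alone. One level throughout, B3LYP-D3(BJ)/def2-SVP, gas phase, geometries and harmonic frequencies included; in this class one molecule passes through the saddle point; each barrier is taken from the reactant at its lowest located minimum. Vibrations keep half a quantum each even at absolute zero: the zero-point energy; its change on the way to the saddle point goes into the barrier. This step's barrier goes from 23.6 kcal/mol in electronic energy to 21.6 kcal/mol with zero-point energy: by -2.0 kcal/mol. The class is counted over 324 steps: their median correction is -1.7 kcal/mol, and four in five of them fall between -1.9 kcal/mol and -1.5 kcal/mol; the step told here lies under that range. On a further step of the class take 1.7 kcal/mol off the electronic barrier and keep a margin of 0.2 kcal/mol: that held in at least four of five counted steps. For this step the median correction gives 21.9 kcal/mol, the computed barrier 21.6 kcal/mol: a gap of 0.3 kcal/mol, outside the margin.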